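`CC(=O)c1ccc([C@H:1]2[CH:4]=[CH:9][CH2:6][S@:2](=O)[O:3]2)cc1>>CC(=O)c1ccc(/[CH:1]=[CH:4]/[CH:9]=[CH2:6])cc1.O=[S:2]=[O:3]`

`O=[N+]([O-])c1cccc([C@H:1]2[CH:4]=[CH:9][CH2:6][S@:2](=O)[O:3]2)c1>>O=[N+]([O-])c1cccc(/[CH:1]=[CH:4]/[CH:9]=[CH2:6])c1.O=[S:2]=[O:3]`

Read from left to right, both reactions drawn here are of one class: each is a retro-hetero-Diels-Alder loss of sulfur dioxide from a sultine to a diene.

The single change between the two structures lies in the group on C1: the 4-acetylphenyl member carries a 4-acetylphenyl group there, the 3-nitrophenyl member a 3-nitrophenyl group. The rest of the two reactants is drawn alike. Each reactant is a six-membered ring of C1, C4, C9, C6, S2 and O3. C1 bears one hydrogen and the aryl group and is bonded to O3 and C4; C4 and C9 share the ring's carbon-carbon double bond; C6 is a methylene carbon bonded to C9 and S2; S2 bears a second oxygen outside the ring. Two bonds break, the same in both reactions: C6-S2 and C1-O3. C4-C1 rises to a double bond, and C6-C9 rises to a double bond. C9-C4 drops to a single bond. O3-S2 rises to a double bond. The aryl ring is bonded directly to C1, an atom of a breaking bond. On that ring the acetyl group stands para to the carbon bonded to C1, and the nitro group stands meta to it; neither group is attached to a reacting atom. The products of each reaction are sulfur dioxide, which holds S2 and O3, and a diene with the chain C1, C4, C9, C6. This chain ends in the methylene carbon C6, carries the aryl group on C1, and has its C4-C1 double bond drawn trans.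

The zero of both barriers is the reactant at its lowest located minimum; gaps of 1.0 kcal/mol or less are left uncalled; both kinds of energy rest on the geometries computed at B3LYP-D3(BJ)/def2-SVP, and the harmonic frequencies are computed there too; every barrier below is computed at B3LYP-D3(BJ)/def2-SVP in the gas phase; a free energy here means 298.15 K and an ideal gas at 1 atm for every molecule. The 4-acetylphenyl member comes to a barrier of 15.6 kcal/mol in electronic energy, the 3-nitrophenyl member to one of 15.9 kcal/mol, a gap of 0.3 kcal/mol: too close to call. In free energy the calculation gives 13.5 kcal/mol for the 4-acetylphenyl member and 15.1 kcal/mol for the 3-nitrophenyl member; between the two lies a gap of 1.6 kcal/mol, the 4-acetylphenyl member being the lower. With the change of the kind of energy the 4-acetylphenyl member's barrier moves by -2.1 kcal/mol and the 3-nitrophenyl member's by -0.8 kcal/mol; the 3-nitrophenyl member's barrier less the 4-acetylphenyl member's makes a gap of +0.3 kcal/mol before the change and of +1.6 kcal/mol after, a move of 1.3 kcal/mol. Across 240 counted pairs of 221 reactions in this class, 2.0 kcal/mol is the median size of a barrier's move and 0.3 kcal/mol that of a gap's; eight of ten gaps move by 0.6 kcal/mol or less; of the 117 pairs whose gap is called in electronic energy, the order in free energy is the same in 109, the reverse in none and too close to call in 8; this pair is one of those counted. If a further pair of this class is in question, the gap in free energy is estimated as the gap in electronic energy, plus or minus 0.6 kcal/mol in eight cases of ten; a single barrier is another matter: its median move, 2.0 kcal/mol, is at least twice the gap's, 0.3 kcal/mol; what is counted is what the change of the kind of energy does to a pair's gap, not the error of the harmonic treatment. Worked on this pair: a move of 1.3 kcal/mol, beyond the allowance of 0.6 kcal/mol; too close to call in electronic energy, the pair's order is called in free energy: the 4-acetylphenyl member has the lower barrier.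

How often such an estimate holds was counted on some computed cases of the class; for further cases it may hold less often.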